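The question is which bonds change in the step `C[C:6](O)=[O:2].C[CH:3](N)O>>C[C:6](O)([OH:2])[C:3](C)(N)O`, and how the barrier of this step stands among those of its class. In `C[C:6](=[O:2])O`, acetic acid, the reacting carbon C6 carries a methyl group and a hydroxyl group and is double-bonded to the carbonyl oxygen O2. In `C[CH:3](N)O`, an amino alcohol, the reacting carbon C3 carries a methyl group, an amino group, a hydroxyl group and the hydrogen H3. Neither molecule bears a formal charge as drawn, and neither contains a ring. By its class are meant the steps of two public data sets, computed anew, that share its pattern of bonds formed, broken and changed in order between the same elements. Two molecules enter this step and one leaves it. Two bonds form and one breaks, and one further bond changes its order. The C3-H3 bond breaks. The C3-C6 bond forms, a new carbon-carbon bond between the two molecules. The H3-O2 bond forms, so the hydrogen that stood on carbon in the amino alcohol ends on the former carbonyl oxygen. The C6-O2 bond drops to a single bond. At the saddle point the reacting atoms C3, C6, O2 and H3 form a ring of four atoms. The amino group and the hydroxyl group on C3, and the hydroxyl group on C6, stand on the same carbons on each side of the arrow, and so do the two methyl groups; none of their bonds is among those that change. In the product `C[C:3](N)(O)[C:6](C)(O)[OH:2]`, C6 now bears two hydroxyl groups, its methyl group and C3, while C3 bears its methyl, amino and hydroxyl groups and C6, and has lost its hydrogen. Geometries from B3LYP-D3(BJ)/def2-SVP; on them electronic energies in the gas phase, barriers from the separated molecules. From M06-2X/def2-TZVP to ωB97M-V/def2-TZVP this step's barrier goes from 78.4 kcal/mol to 79.4 kcal/mol: by +1.0 kcal/mol. That move has a median of +0.6 kcal/mol in its class (89 steps computed alike) and runs from -0.9 kcal/mol to +1.2 kcal/mol in eight of ten: this step lies inside that span. What to allow for on a next step of this class computed alike: 1.5 kcal/mol around the barrier at M06-2X/def2-TZVP with the class's median added, as in eight of ten or more of these steps. On this step itself 78.4 kcal/mol with the median added gives 79.0 kcal/mol, 0.4 kcal/mol from the 79.4 kcal/mol at ωB97M-V/def2-TZVP: within that allowance; without the median added the miss is 1.0 kcal/mol; this step is one of the 89 steps counted.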